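The forecaster thought first of a chain of three atoms in one molecule and a carbon-carbon triple bond in the other. The step as drawn is `c1ccc([N-:4][N+:8]#[CH:9])cc1.COC(=O)OC[C:6]#[CH:1]>>COC(=O)OC[c:6]1[n:4](-c2ccccc2)[n:8][cH:9][cH:1]1`. As drawn, from left to right, this step is a 1,3-dipolar cycloaddition of a nitrile imine to an alkyne. Partner A is `[CH:9]#[N+:8][N-:4]c1ccccc1`, which bears N4, N8 and C9, and partner B is `[CH:1]#[C:6]COC(=O)OC`, which bears C1 and C6. The chain runs from N4, which bears the phenyl group, through N8 to C9, which bears a single hydrogen. The triple bond runs from C1, which bears a hydrogen, to C6, which bears the methylene of the carbonate. The new bonds are C9-C1 and N4-C6. The product is a five-membered ring that carries the phenyl group on one nitrogen and the carbonate-bearing methylene on the adjacent carbon.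

The forecaster pictured the barrier as set by the bending of both fragments and by frontier overlap. It reasoned that a lone hydrogen on C9 would leave the dipole small and reactive. It judged that this dipole would be easy to bend. The phenyl group on N4 should add some conjugative stabilization. The alkyne should count as unactivated apart from a weak pull from the carbonate one carbon away. The forecaster concluded that the two partners should be fairly well matched. A blind estimate of the barrier would rest on that match. The forecaster reasoned that C9 would carry the larger orbital coefficient. It should pair with the unsubstituted C1, and that bond should be the more advanced one. N4 should approach the substituted C6 with weaker overlap, and that bond should lag. The forecaster argued that forming two sigma bonds and a new ring would release much energy. The transition state should then be early and reactant-like, with both forming bonds still long and both fragments only slightly bent.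

The structures can now be set against the computed path. The saddle point of the step has a single imaginary frequency of 368i cm-1. The reacting atoms there form a ring of five atoms. Across this ring the geometry places C9-C1 at 2.27 Å at the transition state. The forecast of 2.20 Å for C9-C1 is 0.07 Å shorter than the calculated value and counts as a hit. The product carries C9-C1 at 1.42 Å at the product end of the path. On the nitrogen side the geometry has N4-C6 at 2.57 Å at the transition state. The forecast of 2.45 Å for N4-C6 is 0.12 Å shorter than the calculated value and counts as a hit. The finished ring has N4-C6 at 1.37 Å at the product end of the path.

Bond orders give a second view of the same structure. Bond orders are Wiberg bond orders in the IAO basis and charges are IAO charges, at B3LYP-D3(BJ)/def2-SVP. The two forming bonds show a C9-C1 bond order of 0.25 at the transition state and an N4-C6 bond order of 0.14. Inside the partners the framework stands at an N8-N4 bond order of 1.44, a C9-N8 bond order of 2.14 and a C1-C6 bond order of 2.64. Measured against the whole path, C9-C1 has made 18% of its change in bond order, and N4-C6 has made 11% of its change in bond order. On average the two forming bonds stand at 15% of their change in bond order. The blind forecast that the transition state would be early holds: the transition state is early.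

Along the path the bonds change in one stage, with a synchronicity of 0.77 at the transition state. Along the path C9-C1 changes before N4-C6. Of the stretching of the two forming bonds in the imaginary mode, C9-C1 makes up 86%. The flow of electrons between the partners can be read from the same structure. Partner A has given up 0.04 e of charge at the transition state, and partner B has taken up 0.04 e of charge at the transition state.

The energies close the account. Unless something else is named, an energy here is an electronic energy at ωB97M-V/def2-TZVP on geometries from B3LYP-D3(BJ)/def2-SVP in the gas phase and a barrier is counted from the separated molecules. The frontier orbitals of the separate partners come first. The gap from the HOMO of partner A to the LUMO of partner B at B3LYP-D3(BJ)/def2-SVP, 6.2 eV, and the gap from the HOMO of partner B to the LUMO of partner A at B3LYP-D3(BJ)/def2-SVP, 6.2 eV, are about the same. Over the whole step the calculation arrives at a -113.3 kcal/mol reaction energy at ωB97M-V/def2-TZVP//B3LYP-D3(BJ)/def2-SVP in the gas phase, in electronic energy, between the separate, relaxed molecules of the two sides. What the surroundings do to the barrier is a separate question. Going from the gas phase to a conductor-like polarizable continuum model of acetonitrile at B3LYP-D3(BJ)/def2-SVP, in electronic energy, raises the barrier, counted from the separated molecules, by 1.4 kcal/mol. Going from the gas phase to the SMD (solvation model based on density) continuum model of toluene at B3LYP-D3(BJ)/def2-SVP, in electronic energy, moves the barrier, counted from the separated molecules, by 0.3 kcal/mol: the two values count as about the same. The isolated pair remains the reference for the final comparison. Level after level on the same structures (the saddle point and the minima on both sides, from B3LYP-D3(BJ)/def2-SVP), the barrier in electronic energy above the separated molecules in the gas phase reads 2.1 kcal/mol at B3LYP-D3(BJ)/def2-SVP, 4.2 kcal/mol at B3LYP-D3(BJ)/def2-TZVP, 4.0 kcal/mol at M06-2X/6-31G(d), 7.4 kcal/mol at M06-2X/def2-TZVP and 5.9 kcal/mol at ωB97M-V/def2-TZVP. The blind forecast of 11.0 kcal/mol for the barrier in electronic energy above the separated molecules at ωB97M-V/def2-TZVP//B3LYP-D3(BJ)/def2-SVP in the gas phase lies 5.1 kcal/mol over the calculated value.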